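In `CCC(=O)/[CH:3]=[CH:7]/[CH:5]=[CH:9]\[CH:1]=[C:8]=[O:4]>>CCC(=O)[C@@H:3]1[CH:7]=[CH:5][CH:9]=[CH:1][C:8]1=[O:4]`, C8 at one end of the carbon chain is doubly bonded to both O4 and C1, while C3 at the other end carries one hydrogen and a propanoyl group. The step drawn here, read from left to right, is a six-electron ring closure of a dienylketene to a cyclohexa-2,4-dienone. The six carbons of the reacting chain run from C3 through C7, C5, C9 and C1 to C8, with double bonds at C3-C7 and C5-C9 and the ketene unit at the far end. The C5-C9 double bond is drawn cis, with C7 and C1 on one side, and the C3-C7 double bond is drawn trans, with the propanoyl group opposite C5. One bond forms, C8-C3, and it closes a six-membered ring. Around that ring, C3-C7 drops to a single bond, C5-C7 rises to a double bond, C9-C5 drops to a single bond, C1-C9 rises to a double bond and C8-C1 drops to a single bond. In `CCC(=O)[C@@H:3]1[CH:7]=[CH:5][CH:9]=[CH:1][C:8]1=[O:4]`, C3 is a ring stereocentre bearing its hydrogen and the propanoyl group, and C8 is a ring ketone carbon bearing O4. On geometries from B3LYP-D3(BJ)/def2-SVP throughout: electronic energies in the gas phase, with barriers from the reactant at its lowest located minimum. From B3LYP-D3(BJ)/def2-SVP to B3LYP-D3(BJ)/def2-TZVP this step's barrier goes from 10.8 kcal/mol to 12.4 kcal/mol: by +1.6 kcal/mol. The median move among 127 steps of its class computed alike is +1.3 kcal/mol; eight of ten moves range from +0.9 kcal/mol to +1.9 kcal/mol: this step lies inside that span. For a next step computed alike expect the barrier at B3LYP-D3(BJ)/def2-TZVP within 0.6 kcal/mol of its barrier at B3LYP-D3(BJ)/def2-SVP plus the class's median: for eight of ten or more of the counted steps the allowance was enough. If nothing is added, this step's barrier at B3LYP-D3(BJ)/def2-SVP is 1.6 kcal/mol off the one at B3LYP-D3(BJ)/def2-TZVP; counting the median in, the sum is 12.1 kcal/mol, the distance 0.3 kcal/mol: within the allowance. This step is itself among the 127 steps counted.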